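`CC(=O)N[CH2:2][CH2:5][Se@@:1](C)=[O:3]>>CC(=O)N[CH:2]=[CH2:5].C[Se:1][OH:3]`

`C[Si](C)(C)O[CH2:2][CH2:5][Se@@:1](C)=[O:3]>>C[Se:1][OH:3].C[Si](C)(C)O[CH:2]=[CH2:5]`

One class holds both reactions shown: taken from left to right as drawn, either one is a selenoxide syn elimination.

The acetamido member and the trimethylsiloxy member share one reacting frame: on the left-hand side stands a single molecule in which C2 carries H2 and is bonded to C5, and C5 is bonded to Se1, which bears a methyl group and O3. On the right-hand side of each stand two molecules. One is an alkene built on C2 and C5; the other holds Se1, its methyl group and O3, with the former H2 now on O3. The bond H2-O3 is new on the right-hand side, while H2-C2 and C5-Se1 are gone. C2-C5 rises to a double bond, and the selenium-oxygen bond, drawn double on the left-hand side, is drawn single on the right-hand side. The one changed group is the substituent on C2: the acetamido group in the acetamido member, attached through its nitrogen, and the trimethylsiloxy group in the trimethylsiloxy member, attached through its oxygen. On the left-hand side the group sits on C2, an atom whose bonds change, next to C5; on the right-hand side it sits on the same atom, now one end of the double bond.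

Lower means more negative or less positive, and a lower member is named only where the two differ by more than 1.0 kcal/mol; what is compared throughout is the reaction energy at B3LYP-D3(BJ)/def2-SVP in the gas phase; one definition serves both members: right-hand side less left-hand side, taken between the separate, relaxed molecules of the two sides; neither kind of energy has structures of its own: structures and harmonic frequencies are those of B3LYP-D3(BJ)/def2-SVP; each free energy is that of ideal gases at 1 atm and 298.15 K; two product molecules have more free motion than the one reactant had, and only the free energy counts that gain of entropy.

The reaction energies in electronic energy are 0.1 kcal/mol (the acetamido member) and 2.8 kcal/mol (the trimethylsiloxy member); the two differ by 2.7 kcal/mol, with the acetamido member the lower.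

In free energy the acetamido member shows a reaction energy of -15.9 kcal/mol, the trimethylsiloxy member one of -14.2 kcal/mol; the difference comes to 1.7 kcal/mol, and the lower value belongs to the acetamido member.

On paper, the trimethylsiloxy member's reaction forwards and the acetamido member's backwards add up to an exchange, whose energy is the trimethylsiloxy member's reaction energy less the acetamido member's.

The acetamido member's reaction energy shifts by -16.0 kcal/mol between electronic energy and free energy; the trimethylsiloxy member's shifts by -17.0 kcal/mol; the difference between the two changes by 1.0 kcal/mol, from +2.7 kcal/mol to +1.7 kcal/mol.

For this class the count runs over 67 pairs, which draw on 71 reactions: by size, reaction energies shift by 15.4 kcal/mol in the median and differences change by 0.7 kcal/mol; eight in ten differences change by no more than 1.5 kcal/mol; 49 pairs can be ranked in electronic energy, and in free energy the ranking is unchanged in 42, reversed in 1 and lost, as too close, in 6; this pair was itself counted for the class.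

Given a further pair from this class, the difference in electronic energy is kept as the estimate in free energy, with 1.5 kcal/mol either way covering eight cases out of ten; the lower member stays the lower in 42 of 49 pairs that can be ranked; one reaction energy alone shifts by 15.4 kcal/mol in the median, at least double the 0.7 kcal/mol of a difference; agreement between the two settings is counted; the accuracy of the harmonic treatment is a separate matter.

Held against that rule, this pair's difference changes by 1.0 kcal/mol, within the rule's 1.5 kcal/mol; and the acetamido member keeps the lower reaction energy from electronic energy to free energy.

How often such an estimate holds was counted on some computed cases of the class; for further cases it may hold less often.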